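What could the forecaster see, and what not? It had the drawn structures, the bonds that change, the level of theory and the medium. It had no energy, no distance and no bond order from any calculation. The step as drawn is `COC(=O)[CH-:4][S@@+:7](C)[CH2:9][C:2](c1ncco1)=[CH2:5]>>COC(=O)[C@H:4]([CH2:5][C:2](c1ncco1)=[CH2:9])[S:7]C`. As drawn, from left to right, this step is a [2,3]-sigmatropic rearrangement of an allylic sulfonium or ammonium ylide.

Start with what the drawing settles. C4 carries the ester group and a formal negative charge. It is bonded to S7, which carries a formal positive charge and a methyl group. C9 is a methylene carbon between S7 and C2. C2 bears the oxazole ring and is double-bonded to the methylene end C5. On the way to the product, C5-C4 forms and C9-S7 breaks. C2-C9 rises to a double bond, and C5-C2 drops to a single bond. The drawing leaves the rest open: the height of the climb, the two distances at the saddle point, and the place of that saddle point between the two ends. Each of these needs a number.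

The forecaster reasoned that the ester group would delocalize the charge of the ylide. It expected a comparatively stable ylide to be less nucleophilic toward C5. The forecaster argued that this would raise the barrier. The forecaster reasoned that bond formation to C5 would have to go further before the saddle point. That should give a short forming C5-C4 distance. The oxazole ring on C2 should stabilize the allylic character developing at C2 and C9. The forecaster thought that this would help C9-S7 cleavage keep pace with carbon-carbon formation. The forecaster guessed a figure for the barrier and for each of the two distances. The forecaster concluded that the transition state would be central.

Is there a saddle point at all? The calculation locates one with a single imaginary frequency of 250i cm-1. The path runs in one stage.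

How high is it? For every figure from here on, unless the sentence names something else, read every energy as free energy (harmonic, 1 M) at ωB97M-V/def2-TZVP on geometries from B3LYP-D3(BJ)/def2-SVP in the gas phase and every barrier as measured from the minimum at the reactant end of the path. The ylide faces a barrier that comes to 11.4 kcal/mol above the minimum at the reactant end of the path, in free energy (harmonic, 1 M) at ωB97M-V/def2-TZVP//B3LYP-D3(BJ)/def2-SVP in the gas phase. The blind forecast of 18.0 kcal/mol for the barrier in free energy (harmonic, 1 M) above the minimum at the reactant end of the path at ωB97M-V/def2-TZVP//B3LYP-D3(BJ)/def2-SVP in the gas phase came out 6.6 kcal/mol too high.

What waits at the far end of the path? The step closes with a reaction energy of -31.1 kcal/mol between the minima at the two ends of the path, in free energy (harmonic, 1 M) at ωB97M-V/def2-TZVP//B3LYP-D3(BJ)/def2-SVP in the gas phase.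

Next, the distances, one bond at a time. The finished carbon-carbon bond has C5-C4 measuring 1.55 Å at the product end of the path, against C5-C4 measuring 2.54 Å at the transition state. The forecast of 2.25 Å for C5-C4 came out 0.29 Å too short.

The carbon-sulfur bond needs the same check. The ylide has C9-S7 measuring 1.92 Å at the reactant end of the path, against C9-S7 measuring 2.31 Å at the transition state. The forecast of 2.35 Å for C9-S7 came out 0.04 Å too long, which counts as a hit.

Distances alone leave a question open, and bond orders can answer it. Bond orders are Wiberg bond orders in the IAO basis and charges are IAO charges, at B3LYP-D3(BJ)/def2-SVP. What do the two changing bonds show at the saddle point? The optimised structure has a bond order of 0.23 for C5-C4 at the transition state and a bond order of 0.44 for C9-S7. The allyl part has its own pair, a bond order of 1.29 for C2-C9 and a bond order of 1.54 for C5-C2.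

What of the charges on the atoms that carry the formal ones? S7 holds 0.71 e on S7 at the reactant end of the path, against 0.50 e on S7 at the transition state. C4 holds -0.61 e on C4 at the reactant end of the path, against -0.47 e on C4 at the transition state.

Which motion makes up the imaginary mode? Of the stretching of the two forming and breaking bonds in the imaginary mode, C5-C4 makes up 59%.

How far along is each bond? C5-C4 stands at 22% of its change in bond order at the transition state, and C9-S7 stands at 44% of its change in bond order. At the transition state, C9-S7 is further along than C5-C4. The two forming and breaking bonds have made 33% of their change in bond order on average at the transition state. The blind forecast that the transition state would be central does not hold: this is an early transition state.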